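`F[S@OH9](F)(F)(F)(F)c1ccc2c(c1)c1[c:8]([c:3](-[c:1]3[cH:5][nH][n:6][c:9]3[C:11](F)([F:10])[F:12])[n:7]2)[C@H:2]2CC[C@@H]1C2`

A: Start with the groups on either side of C1-C3 in this molecule. `F[S@OH9](F)(F)(F)(F)c1ccc2c(c1)c1[c:8]([c:3](-[c:1]3[cH:5][nH][n:6][c:9]3[C:11](F)([F:10])[F:12])[n:7]2)[C@H:2]2CC[C@@H]1C2`
B: Next to the axis, C9 bears a trifluoromethyl group, C5 bears a hydrogen, C8 belongs to a fused ring and N7 is bare.
A: C1 belongs to a pyrazole ring, with N6 bonded to C9 and C5 bonded to the ring nitrogen that carries a hydrogen. C3 belongs to a quinoline ring system, with N7 and C8 as its neighbours. A bridged carbon cage is fused to that system at C8, and a pentafluorosulfanyl group sits on its benzene ring, remote from the bond we care about. The atoms to follow are F10 on C11 and H2 on the bridgehead carbon bonded to C8.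
B: Both geometries and energies stem from a neural network potential, OrbMol v2.
A: The drawing leaves several things open. How far do the rings stray from a common plane along the path? How near do the groups come as they pass one another? Do the bond and the angle at C1 give way? Does the trifluoromethyl group sit still?
B: The step is the passage of two joined aromatic rings through a common plane.
A: In the flat form C9 lines up with N7, and C5 with C8.
B: A second flat form, C9 beside C8, was left out.
A: Take the shape at the three points. The angle between the two ring planes is about 35° in the form it leaves, 6° at the saddle point and about 45° in the form it reaches. The torsion angle C9-C1-C3-C8 is -174° at the saddle.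
B: Now the contacts. At the saddle point, where C9 meets N7, F10···N7 is down to 2.85 Å. At the transition state, where C5 meets C8, H5···H2 is down to 1.94 Å.
A: Then the framework. C1-C3 stays at 1.47 Å throughout. The angle C9-C1-C3 goes from 129° in the form it leaves to 128° at the saddle point and to 129° in the form it reaches.
B: And the trifluoromethyl group? The dihedral angle F12-C11-C9-N6 is 116° at the saddle point, and a turn about C11-C9 comes with the motion.
A: What does the passage cost, and do start and end lie level?
B: Gas-phase electronic energy is meant, counted from the first minimum.
A: The path takes a climb of 2.0 kcal/mol to the saddle point.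
B: The path was traced from one starting conformer.
A: The end minus the start comes to 0.3 kcal/mol, and the two count as level.
B: The potential imitates ωB97M-V with def2-TZVPD.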